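`[N-:9]=[N+:3]=[O:2].C1CC1[CH:8]=[CH2:5]>>C1CC1[C@@H:8]1[N:9]=[N:3][O:2][CH2:5]1`

`[N-:9]=[N+:3]=[O:2].CN(C)C(=O)[CH:8]=[CH2:5]>>CN(C)C(=O)[C@@H:8]1[N:9]=[N:3][O:2][CH2:5]1`

The two reactions drawn here belong to one class: read from left to right, each is a 1,3-dipolar cycloaddition of nitrous oxide to an alkene.

One group is swapped between the two alkenes, and it stands on C8. The cyclopropyl member has a cyclopropyl group there, a three-membered carbon ring joined to C8 through one of its ring carbons. The dimethylcarbamoyl member has a dimethylcarbamoyl group there, a carbonyl carbon joined to C8, with a nitrogen on it that bears two methyl groups. The partner in both reactions is nitrous oxide, a chain of three atoms, N9, N3 and O2, drawn with a negative charge on N9 and a positive charge on N3. The alkene double bond is C5-C8, and C5 is a plain methylene end. In both members two bonds form: O2-C5 closes one side of the new ring and N9-C8 closes the other. C5-C8 drops to a single bond and O2-N3 drops to a single bond. Neither of those two bonds is lost, and nothing comes off either molecule. C8 is one end of a new bond, so the group sits directly on a reacting atom, and the group itself takes no new bond. The products are five-membered rings made of C8, N9, N3, O2 and C5, with a double bond between the two nitrogens, no formal charges, and the group left on C8 as a side chain.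

Gaps of 1.0 kcal/mol or less are left uncalled; the two barriers have one kind of zero: the separated molecules; the level B3LYP-D3(BJ)/def2-SVP and the gas phase hold for every barrier here; both kinds of energy rest on the geometries computed at B3LYP-D3(BJ)/def2-SVP, and the harmonic frequencies are computed there too; the zero-point-corrected energy is the electronic energy plus the zero-point energy of the harmonic vibrations.

In electronic energy, the cyclopropyl member has a barrier of 24.8 kcal/mol and the dimethylcarbamoyl member one of 21.1 kcal/mol, a gap of 3.7 kcal/mol with the dimethylcarbamoyl member as the lower.

The cyclopropyl member's barrier stands at 25.9 kcal/mol and the dimethylcarbamoyl member's at 22.4 kcal/mol in the zero-point-corrected energy: the dimethylcarbamoyl member has the lower one, by 3.5 kcal/mol.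

The barriers move by +1.1 kcal/mol for the cyclopropyl member and by +1.3 kcal/mol for the dimethylcarbamoyl member between electronic energy and the zero-point-corrected energy; the gap, the dimethylcarbamoyl member's barrier less the cyclopropyl member's, goes from -3.7 kcal/mol to -3.5 kcal/mol: a move of 0.2 kcal/mol.

Among 107 counted pairs that 124 reactions of the class form, the sizes of the moves have these medians: 1.0 kcal/mol for a barrier, 0.1 kcal/mol for a gap; for eight of ten gaps the move is 0.2 kcal/mol or less; counted over the 56 pairs whose gap is called in electronic energy: the same order in the zero-point-corrected energy in 54, the other order in none, too close to call in 2; the count holds this pair too.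

For a further pair of this class, the gap in the zero-point-corrected energy is usually found within 0.2 kcal/mol of the gap in electronic energy; against a gap's 0.1 kcal/mol, a barrier's own median move is 1.0 kcal/mol: twice as much or more; the 0.2 kcal/mol comes from the spread of the gaps' moves and holds nothing of the error of the harmonic treatment.

This pair's gap moves by 0.2 kcal/mol, within the 0.2 kcal/mol that eight of ten keep; the dimethylcarbamoyl member has the lower barrier in electronic energy and in the zero-point-corrected energy alike: the order holds.

How often such an estimate holds was counted on some computed cases of the class; for further cases it may hold less often.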